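Study notes on this step, structures first. The ketene is `CC(C)(C)[CH:2]=[C:6]=O` and the aldehyde is `CC(C)[CH:7]=[O:5]`. C2 carries a tert-butyl group and one hydrogen, and it is double-bonded to C6. C6 also has a double bond to the ketene's own oxygen. On the aldehyde, C7 carries an isopropyl group and one hydrogen, and it is double-bonded to O5.

Two bonds form: C2-C7 and C6-O5. C2-C6 drops to a single bond, and C7-O5 drops to a single bond. The product `CC(C)[C@H:7]1[O:5][C:6](=O)[C@H:2]1C(C)(C)C` has a four-membered ring. Going round it, the atoms are C2, C6, O5 and C7. The tert-butyl and isopropyl groups end up on adjacent ring carbons, and C6 keeps its double bond to the other oxygen.

Now what one would expect from these structures alone. The forecaster reasoned that C6 would be the strongly electrophilic carbon of the ketene. It reasoned that C2 would act as the nucleophilic end. The forecaster argued that O5 would be the nucleophilic atom of the aldehyde and that C7 would be the electrophilic one. The natural pairing should then be O5 attacking C6 first, with C2 capturing C7 only later. The forecaster pictured a single saddle followed by a stretched, zwitterion-like region. It concluded that the path would run in two stages. The forecaster expected the transition state to be central along the overall coordinate. The barrier should be high because no catalyst or Lewis acid would be there to activate the aldehyde. The tert-butyl and isopropyl groups were expected to push it further up.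

Now the path, from the reactant end on. Bookkeeping: what follows is electronic energy at B3LYP-D3(BJ)/def2-SVP in the gas phase wherever nothing else is named, with each barrier counted from the complex of the two partners. For the bonds, charges are IAO charges and bond orders are Wiberg bond orders in the IAO basis.

Near the reactant end, what to look at is where C2 and C7 stand and where C6 and O5 stand: at 1% of the stretch of the path in which the bonds change the electronic energy at B3LYP-D3(BJ)/def2-SVP in the gas phase is 13.8 kcal/mol above the complex of the two partners, with C2-C7 at 2.59 Å (bond order 0.05), C6-O5 at 2.29 Å (0.07).

Where on the path is the saddle point? The transition state lies at 31% of the stretch of the path in which the bonds change. The blind forecast that the transition state would be central does not hold: judged by how far the bond changes have come, the transition state is early.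

How high is that saddle point? The calculation finds a barrier in electronic energy above the complex of the two partners at B3LYP-D3(BJ)/def2-SVP in the gas phase that comes to 24.8 kcal/mol. Beside it stands a barrier in electronic energy above the complex of the two partners at ωB97M-V/def2-TZVP//B3LYP-D3(BJ)/def2-SVP in the gas phase that comes to 26.7 kcal/mol. The blind forecast of 33.0 kcal/mol for the barrier in electronic energy above the complex of the two partners at B3LYP-D3(BJ)/def2-SVP in the gas phase was 8.2 kcal/mol too high.

Each new bond can be placed on the same stretch of path. C6-O5 is half changed at 36% of the stretch of the path in which the bonds change, and C2-C7 is half changed at 41% of that stretch. And in what sequence do the two bonds change? The blind forecast that C6-O5 would change before C2-C7 along the path stays open: the calculation does not settle it.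

Next to check is the product end, with the ring atoms C2, C6, O5 and C7: at 97% of the stretch of the path in which the bonds change the electronic energy at B3LYP-D3(BJ)/def2-SVP in the gas phase is 8.5 kcal/mol below the complex of the two partners, with C2-C7 at 1.64 Å (bond order 0.93), C6-O5 at 1.38 Å (0.99).

On the overall shape, the blind forecast that the path would run in two stages does not hold: the path runs in one stage.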